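What barrier and what transition state does the loss of dinitrogen in `c1ccc(-[c:2]2[n:9][n:4][n:6](-c3cccnc3)[n:5]2)cc1>>c1ccc([C:2]#[N+:5][N-:6]c2cccnc2)cc1.[N:9]#[N:4]` have?

On seeing the structures, the forecaster thought of a cycloreversion that would open the five-membered ring at two bonds at once. As drawn, `c1ccc(-[c:2]2[n:9][n:4][n:6](-c3cccnc3)[n:5]2)cc1` carries a phenyl group on C2 and a pyridyl group on N6, and the ring runs through C2, N9, N4, N6 and N5. The ring bonds C2-N9 and N6-N4 must break. N9 and N4 leave as dinitrogen, and `[C:2](#[N+:5][N-:6]c1cccnc1)c1ccccc1` stays behind, with C2 triply bound to N5 and a formal negative charge on N6.

The forecaster reasoned that the delocalised six-electron system of the ring would have to be surrendered before dinitrogen could separate. The phenyl and pyridyl groups should help by conjugating with the developing dipole. Even so, the product side should lie uphill in electronic energy because a strong ring would be exchanged for dinitrogen and an energetic dipole. That balance should push the saddle point toward the product. The forecaster inferred a figure for the barrier from the same balance. At the saddle point both breaking bonds should be stretched beyond their ring values. The forecaster expected C2-N9 to be the longer of the two because that bond would have more double-bond character in the ring and N6-N4 would be intrinsically weaker, but this reasoning runs backwards, since double-bond character tends to keep a bond short and a weaker bond stretches more easily. The geometry should already look like dinitrogen drifting away from a nearly linear dipole, and the forecaster judged the transition state to be late.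

The energies come first. For the calculation, the level is ωB97M-V/def2-TZVP//B3LYP-D3(BJ)/def2-SVP in the gas phase and the energies are given in electronic energy, unless something else is named; a barrier is counted from the reactant at its lowest located minimum. On the geometries optimised at B3LYP-D3(BJ)/def2-SVP, the saddle point's and those of the minima on both sides, the barrier in electronic energy above the reactant at its lowest located minimum in the gas phase comes to 37.1 kcal/mol at B3LYP-D3(BJ)/def2-SVP, 33.6 kcal/mol at B3LYP-D3(BJ)/def2-TZVP, 44.0 kcal/mol at M06-2X/def2-TZVP, 43.4 kcal/mol at PBE0-D3(BJ)/def2-TZVP and 45.9 kcal/mol at ωB97M-V/def2-TZVP. The blind forecast of 40.0 kcal/mol for the barrier in electronic energy above the reactant at its lowest located minimum at ωB97M-V/def2-TZVP//B3LYP-D3(BJ)/def2-SVP in the gas phase lies 5.9 kcal/mol under the calculated value. For the energy balance of the whole step the calculation has a 21.4 kcal/mol reaction energy in electronic energy between the separate, relaxed molecules of the two sides at ωB97M-V/def2-TZVP//B3LYP-D3(BJ)/def2-SVP in the gas phase.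

The geometry comes next, starting from the intact ring. The optimised reactant has C2-N9 at 1.37 Å at the reactant end of the path and N6-N4 at 1.33 Å. The stretched structure at the top of the climb has C2-N9 at 1.79 Å at the transition state. The forecast of 2.10 Å for C2-N9 is 0.31 Å longer than the calculated value. The other breaking bond appears as N6-N4 at 2.22 Å. The forecast of 1.95 Å for N6-N4 is 0.27 Å shorter than the calculated value.

Lengths alone leave open how much of each bond survives at that geometry, and bond orders speak to this. The charges are IAO charges and the bond orders are of Wiberg's kind, in the IAO basis, at B3LYP-D3(BJ)/def2-SVP. The two breaking bonds stand at a bond order of 0.52 for C2-N9 at the transition state and a bond order of 0.28 for N6-N4. The two bonds inside the departing fragments stand at a bond order of 1.85 for C2-N5 and a bond order of 2.54 for N4-N9.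

What remains is how the charge moves on the way to the top. The ring atom bearing the pyridyl group shows N6 with a charge of 0.15 e at the reactant end of the path and N6 with a charge of -0.17 e at the transition state. Of the two atoms leaving as dinitrogen, the one bonded to the phenyl-bearing carbon shows N9 with a charge of -0.20 e at the reactant end of the path and N9 with a charge of -0.04 e at the transition state.

Does an intermediate lie between the two sides? The path has a single stage. In what sequence do the two breaking bonds move? Along the path N6-N4 changes before C2-N9. How far have they come at the top of the climb? C2-N9 has made 60% of its change in bond order at the transition state, and N6-N4 has made 78% of its change in bond order. The two breaking bonds have made 69% of their change in bond order on average, with a synchronicity of 0.87 at the transition state. The blind forecast that the transition state would be late holds: the saddle point is late.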